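`C[N+:6](C)([O-:1])[CH2:3][C:4]#[C:9]c1ccc(F)cc1`

C9-O1 has to be made and C3-N6 has to be broken in this reaction: `C[N+:6](C)([O-:1])[CH2:3][C:4]#[C:9]c1ccc(F)cc1>>C[N:6](C)[O:1][C:9](c1ccc(F)cc1)=[C:4]=[CH2:3]`. As drawn, from left to right, this step is a [2,3] shift of propargylamine N-oxides to O-allenyl hydroxylamines.

The reactant is a single molecule with two opposite formal charges on neighbouring atoms: N6 carries the plus charge and O1 the minus charge. N6 bears two methyl groups, O1 and the methylene carbon C3. C3 is joined to C4, and C4 is joined to C9 by a triple bond. C9 carries a phenyl ring with a fluorine para to the alkyne. O1 and C9 have no bond between them in the reactant, and three atoms, N6, C3 and C4, separate them along the chain.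

In the product, the new carbon-oxygen bond C9-O1 stands on the aryl-bearing carbon, and C9-C4 drops to a double bond. C4-C3 rises to a double bond, giving an allene with C3 as its terminal methylene. N6 is neutral, and its three substituents are the two methyl groups and O1.

In the steps of this class one molecule passes through the saddle point; either barrier is a height above the reactant at its lowest located minimum; energies, harmonic frequencies and geometries are from B3LYP-D3(BJ)/def2-SVP, gas phase. No vibration is ever at rest; what all of them keep at absolute zero is the zero-point energy, and its change enters the barrier. For this step the calculation gives 12.7 kcal/mol in electronic energy and 11.1 kcal/mol with zero-point energy: its correction is -1.6 kcal/mol. Among 36 steps of this class the correction runs from -1.8 kcal/mol to -1.6 kcal/mol in four cases of five, with -1.7 kcal/mol as its median; the step told here lies at the upper end of that range. For a further step of the class: its electronic barrier less 1.7 kcal/mol, margin 0.1 kcal/mol: enough in at least four of five counted steps. Applied here the rule yields 11.0 kcal/mol, the calculation 11.1 kcal/mol; that leaves 0.1 kcal/mol, which is inside the margin. This step's electronic barrier is better taken from ωB97M-V/def2-TZVP, which on the same geometries gives 22.6 kcal/mol.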